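What does the step `CC(=O)[N-:9][N+:8](C)=[CH2:3].COC[CH:4]=[CH2:1]>>COC[C@H:4]1[CH2:3][N:8](C)[N:9](C(C)=O)[CH2:1]1` do to its bonds, and what does the calculation give for this step and for its class? C3-C4 and N9-C1 are the two bonds to be made, while C3-N8 drops to a single bond and C4-C1 drops to a single bond. As drawn, from left to right, this step is a 1,3-dipolar cycloaddition of an azomethine imine to an alkene. The first reactant, `[CH2:3]=[N+:8](C)[N-:9]C(C)=O`, is a chain of three atoms: C3, a methylene end, is double-bonded to N8, and N8 is bonded to N9. N8 bears the formal positive charge and a methyl group; N9 bears the formal negative charge and an acetyl group. The second reactant, `[CH2:1]=[CH:4]COC`, is a terminal alkene: C1 is its methylene end, and C4 carries one hydrogen and the methoxymethyl group. The product, `COC[C@H:4]1[CH2:3][N:8](C)[N:9](C(C)=O)[CH2:1]1`, is a neutral five-membered ring of three carbons and two nitrogens, with C4 bonded to both methylene carbons, C1 and C3. The formal charges of N8 and N9 are gone on this side: each nitrogen has three single bonds, and the acetyl group and the methyl group are the substituents outside the ring. C4 is a stereocentre, drawn with one configuration. One set of geometries, optimised at B3LYP-D3(BJ)/def2-SVP, serves both levels; the energies are electronic, in the gas phase; by reaction energy is meant the difference between the separate, relaxed molecules of the two sides. This step's reaction energy is -49.8 kcal/mol at B3LYP-D3(BJ)/def2-SVP and -40.7 kcal/mol at B3LYP-D3(BJ)/def2-TZVP; the shift is +9.1 kcal/mol. Within the class, over 238 counted steps, the same change of level shifts the reaction energy by +8.8 kcal/mol in the median, by +8.0 kcal/mol to +10.1 kcal/mol in eight of ten; among those counted, this step lies inside that span. As to a further step of the class, add 8.8 kcal/mol to its reaction energy at B3LYP-D3(BJ)/def2-SVP to estimate the one at B3LYP-D3(BJ)/def2-TZVP; 1.3 kcal/mol is the margin (how far that span reaches from its median); such a margin covers the move from one level to the other and says nothing of the error left at the second. On this step: -49.8 kcal/mol plus 8.8 kcal/mol gives -41.0 kcal/mol, where B3LYP-D3(BJ)/def2-TZVP gives -40.7 kcal/mol, a gap of 0.3 kcal/mol, inside the margin.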